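How high is the barrier for turning the carbamate on this molecule? Start with the drawing: `C1CCN(C[C@H]2[C@H](NC(=O)Nc3nc(c(C(=O)C)s3)C)C[CH2:2][N:4]([CH2:5]2)[C:6](=[O:1])[O:3][C:7](C)(C)C)C[C@@H]1Cc1ccc(F)cc1`. No bond forms or breaks: this is a turn around the bond from carbon to nitrogen in a carbamate. Find the piperidine ring at the centre of the drawing. Its nitrogen, N4, carries the carbonyl carbon C6, and C6 holds the carbonyl oxygen O1 and the ester oxygen O3, which leads through C7 to a tert-butyl group. Inside the ring, N4 is bonded to the methylene carbons C2 and C5, and these are the atoms to follow. They differ in their surroundings. The ring carbon next to C5 bears a methylene link to a second piperidine with a fluorobenzyl arm. On the other side, the ring carbon beyond the neighbour of C2 bears a urea running out to a thiazole with acetyl and methyl groups. The moving part is the whole carbamate group, swinging about C6-N4 against the ring. Energies and geometries were obtained with the neural network potential OrbMol v2. The drawing leaves several things open. Which ring carbon faces O1 at each end of the turn? Where do C2 and C5 stand at the top? What shape does N4 take on the way up? What happens to the bonds around C6? In the form it leaves C5 stands on the side of O1, and in the form it reaches C2 does. At the saddle point C5 and C2 straddle the carbonyl plane and lean toward O1. Now put angles on that motion. At the transition state the torsion angle O1-C6-N4-C2 comes to 62°; it is about 170° in the form it leaves and about 10° in the form it reaches. The torsion angle O1-C6-N4-C5 goes from about 10° in the form it leaves to -61° at the saddle point and to about 165° in the form it reaches. Turn next to the atom at the hinge. The sum of the three bond angles at N4 goes from 357° in the form it leaves to about 330° at the saddle point and to 355° in the form it reaches. C6-N4 is 1.37 Å in the form it leaves, 1.43 Å in the transition structure and 1.37 Å in the form it reaches. Then look at the remaining bonds of C6. At the transition state C6-O3 stands at 1.33 Å; it is 1.34 Å in the form it leaves and 1.35 Å in the form it reaches. C6-O1 stands at 1.21 Å at the transition state, against 1.22 Å in the form it leaves and 1.21 Å in the form it reaches. The twist about C6-O3 (zero when flat) stays at about 0° throughout. The potential imitates ωB97M-V with def2-TZVPD. Now back to your question. Values are gas-phase electronic energy, counted from the starting form. The carbamate passes over a 13.2 kcal/mol barrier on its way round. The barrier is that of one starting conformer. The end lies at 0.1 kcal/mol against the start, which counts as level. Just one of the two paths over the top was followed.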